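What can be read off the drawing before any number is asked for? In the reactant `[H]/N=[C:1](\C=C)[CH:2](C)[N:6]=[O:9]` the carbon C1 is an imine carbon: it is doubly bonded to a nitrogen that carries a hydrogen, and it bears a vinyl group. Next to it stands C2, a saturated carbon with a methyl group, one hydrogen and the nitroso group, whose nitrogen is N6 and whose oxygen is O9. In the product `[H]/N=[C:1](C=C)/[N+:6]([O-:9])=[CH:2]/C` the imine carbon with its vinyl group sits on N6. So the C1-N6 bond forms and the C2-C1 bond breaks. The drawing of the product also gives N6 a formal positive charge and O9 a formal negative one, and it shows a double bond from N6 to C2, while the N6-O9 double bond drops to a single bond. The atoms C1, C2 and N6 make up a three-membered ring at the transition state, and O9 lies outside that ring.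

What would one say of the course without a calculation? The forecaster reasoned that the lone pair on N6 would reach toward the imine carbon at the outset. It thought that the ring would tighten while the carbon-carbon bond was still largely in place, and that this bond would lengthen only afterwards. From closing and breaking in different parts of the path it expected two stages through a single transition state, with C1-N6 changing ahead of C2-C1. The forecaster judged the barrier from the cost of breaking a carbon-carbon single bond through a three-membered arrangement, which it expected to be offset in part by the conjugated product. The forecaster assumed a product more stable than the reactant, and it concluded that the transition state should be central.

Before any of this is tested, two conventions have to be fixed. On energies: energies are given in electronic energy at B3LYP-D3(BJ)/def2-SVP in the gas phase, unless something else is named, and a barrier is counted from the minimum at the reactant end of the path. On the bonds: by bond order is meant the Wiberg bond order in the IAO basis, by charge the IAO charge.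

Where do the two bonds of the migrating carbon stand on the way up? In the calculation, at 27% of the stretch of the path in which the bonds change the electronic energy at B3LYP-D3(BJ)/def2-SVP in the gas phase is 30.2 kcal/mol above the minimum at the reactant end of the path, with C1-N6 at 1.92 Å (bond order 0.21), C2-C1 at 1.74 Å (0.72). That point shows both bonds at once, and the question of sequence can be put directly. Concerning the sequence, the blind forecast that C1-N6 would change before C2-C1 along the path does not hold: along the path C1-N6 and C2-C1 change together. The number of stages is a separate matter. The forecast that the path would run in two stages does not hold: along the path the bonds change in one stage.

How high is the top? The path passes over a 40.5 kcal/mol barrier in electronic energy above the minimum at the reactant end of the path at B3LYP-D3(BJ)/def2-SVP in the gas phase. A single-point energy on the same geometries yields a 43.4 kcal/mol barrier in electronic energy above the minimum at the reactant end of the path at ωB97M-V/def2-TZVP//B3LYP-D3(BJ)/def2-SVP in the gas phase. As to the height, the blind forecast of 38.0 kcal/mol for the barrier in electronic energy above the minimum at the reactant end of the path at B3LYP-D3(BJ)/def2-SVP in the gas phase came out 2.5 kcal/mol too low.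

And where along the bond changes does that top lie? On its position, the blind forecast that the transition state would be central holds: judged by how far the bond changes have come, the transition state is central.

What remains to be looked at is the product end, where the old carbon-carbon contact and the new bond to nitrogen can be inspected once again. Close to the end of the stretch, at 99% of the stretch of the path in which the bonds change the electronic energy at B3LYP-D3(BJ)/def2-SVP in the gas phase is 21.8 kcal/mol above the minimum at the reactant end of the path, with C1-N6 at 1.49 Å (bond order 0.86), C2-C1 at 2.22 Å (0.05).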